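Two molecules meet here, `O/[CH:8]=[CH:4]/O` and `N[CH:3]=[O:6]`, and the product is `N[CH:3]1[O:6][CH:4](O)[CH:8]1O`. Read off the drawings, C3-C8 forms and O6-C4 forms. C4-C8 drops to a single bond, and C3-O6 drops to a single bond as well. The product as drawn holds a ring of four atoms, C3, O6, C4 and C8. C3 bears the amino group; C4 and C8 bear a hydroxyl group apiece. Which other reactions change the same bonds?

The members of the class share this much: C3-C8 and O6-C4 form, and C4-C8 and C3-O6 change their bond order, from two reactant molecules, in the RGD1 data set, computed anew at B3LYP-D3(BJ)/def2-SVP. Nothing else is shared by rule. The numbers of the class are counted over 40 of the reactions of this class from the RGD1 data set that we have computed anew, each with a path of our own that joins its two ends.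

How high is the climb in such a set of reactions? An energy needs its convention before it is named: barriers are counted from the complex of the two partners; unless something else is named they are given in electronic energy, in the gas phase, at ωB97M-V/def2-TZVP//B3LYP-D3(BJ)/def2-SVP. Counted over that set, the calculations yield a median barrier of the class of 58.0 kcal/mol in electronic energy above the complex of the two partners. This median is the anchor, a number of the set and a property of the set alone. Toward the bottom of the spread stands a 10th-percentile barrier of the class of 35.1 kcal/mol. On the other side of the saddle points, the set shows a median reaction energy of the class of 8.9 kcal/mol in electronic energy.

What does the card say about the present pair of molecules when their own result is kept out of the count? Here the class card's estimate of 57.3 kcal/mol for the barrier in electronic energy above the complex of the two partners at ωB97M-V/def2-TZVP//B3LYP-D3(BJ)/def2-SVP in the gas phase, made without this reaction, came out 2.6 kcal/mol too low.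

How good is such an estimate over the set itself? The test of leaving out gives a mean absolute error of 12.3 kcal/mol for the card's own estimate of the barrier in electronic energy (the median of the other members), each member left out in turn. As a count of close hits, for 5% of the members the left-out estimate lies within two kcal/mol of the calculated barrier.

What does the reaction's own path give? From the complex to the saddle point the calculation finds a 59.9 kcal/mol barrier in electronic energy above the complex of the two partners at ωB97M-V/def2-TZVP//B3LYP-D3(BJ)/def2-SVP in the gas phase. Across the whole path there is a reaction energy of 9.8 kcal/mol in electronic energy between the minima at the two ends of the path at ωB97M-V/def2-TZVP//B3LYP-D3(BJ)/def2-SVP in the gas phase.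

Where on the path does the saddle point lie, and which of the two new bonds has come further there? A word on measure is needed for that: bond orders are Wiberg bond orders in the IAO basis, at B3LYP-D3(BJ)/def2-SVP. By that measure, the saddle point is central, and C3-C8 is further along than O6-C4 at the transition state. The reacting atoms form a ring of four atoms at this point.

How long are the two forming bonds at the saddle points of the set? One edge of the spread is marked by a 10th-percentile C3-C8 length of 1.68 Å at the transition states of the class, another by a 90th-percentile O6-C4 length of 2.36 Å.

What lengths does the card put forward for this reaction? For the carbon-carbon bond, the class card's estimate of 1.85 Å for C3-C8 at the transition state, made without this reaction, came out 0.07 Å too long. For the carbon-oxygen bond, the class card's estimate of 2.12 Å for O6-C4 at the transition state, made without this reaction, came out 0.10 Å too short. The optimised saddle point itself has 1.78 Å for C3-C8 and 2.22 Å for O6-C4 at the transition state.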